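What happens to the atoms in this step, and how high is its barrier?

Start with the groups on the reacting atoms, in the reaction as drawn: `O=[N+]([O-])c1cccc([C:3]#[N+:8][O-:1])c1.COC(=O)[C:4]#[C:9]C(F)(F)F>>COC(=O)[c:4]1[o:1][n:8][c:3](-c2cccc([N+](=O)[O-])c2)[c:9]1C(F)(F)F`. The step drawn here, read from left to right, is a 1,3-dipolar cycloaddition of a nitrile oxide to an alkyne.

The nitrile oxide `O=[N+]([O-])c1cccc([C:3]#[N+:8][O-:1])c1` has a chain of three reacting atoms: C3, N8 and O1. C3 is joined to N8 by a triple bond, N8 carries a formal positive charge, and O1, at the end of the chain, carries a formal negative charge. On its other side C3 bears a benzene ring, and that ring holds a nitro group meta to C3. The alkyne `COC(=O)[C:4]#[C:9]C(F)(F)F` has its triple bond between C4 and C9, and neither carbon carries a hydrogen. C4 bears a methyl ester group, attached through its carbonyl carbon, and C9 bears a trifluoromethyl group.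

The labels pair the ends of the two molecules: C3 meets C9, and O1 meets C4. Two bonds form, C3-C9 and O1-C4, between atoms that share no bond in the reactants. With the double bonds of the product written out, C3-N8 drops from a triple to a double bond, and C4-C9 drops from a triple to a double bond. N8 stays between C3 and O1. The benzene ring, the nitro group, the ester group and the trifluoromethyl group take no part in these bond changes.

The product `COC(=O)c1onc(-c2cccc([N+](=O)[O-])c2)c1C(F)(F)F` has a new five-membered ring with oxygen and nitrogen side by side, and the formal charges are gone.

Counted from the separated molecules: electronic energies, gas phase, geometries from B3LYP-D3(BJ)/def2-SVP throughout. This step's barrier reads 13.2 kcal/mol at M06-2X/def2-TZVP and 9.4 kcal/mol at ωB97M-V/def2-TZVP, a move by -3.8 kcal/mol. For that change the class's median is -2.9 kcal/mol over 111 steps computed alike; eight of ten lie between -3.8 kcal/mol and -1.5 kcal/mol; this step lies at the lower edge of that span. In eight of ten or more of these steps the class's median, added to the barrier at M06-2X/def2-TZVP, gave the barrier at ωB97M-V/def2-TZVP to within 1.4 kcal/mol: on a next step of the class computed alike allow for that much. On this step itself 13.2 kcal/mol with the median added gives 10.3 kcal/mol, 0.9 kcal/mol from the 9.4 kcal/mol at ωB97M-V/def2-TZVP: within that allowance; taken as it is, the barrier at M06-2X/def2-TZVP misses that at ωB97M-V/def2-TZVP by 3.8 kcal/mol; this step is one of the 111 steps counted.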